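How high is the barrier that this ring has to cross? Before you reach for an answer, look at the molecule, a piperidine whose nitrogen carries a fully substituted carbon: `c1ccc([C:6](c2ccccc2)(c2ccc3ccccc3c2)[N:7]2[CH2:3][CH2:4][CH2:1][CH2:2][CH2:5]2)cc1`.

What happens here is a piperidine ring moving out of its chair.

Now read the drawing with me. The moving part runs C5-C2-C1-C4-C3-N7, and the bond from N7 back to C5 completes the ring. C1 sits across the ring from N7, C2 and C4 flank C1, and C3 and C5 flank N7. Every ring carbon is a plain methylene, carrying hydrogens and nothing else.

The source of both geometries and energies is OrbMol v2, a neural network potential.

All the weight hangs on one atom. N7 holds C6, and C6 has no hydrogen at all: its other bonds go to a pair of phenyl rings and to a naphthyl ring, attached at a carbon two bonds away from the ring fusion. These aromatic groups stand just beyond the N7-C6 bond, beside C3 and C5, while the far end of the ring, around C1, has nothing attached. No bond forms or breaks here, and start and end are drawn alike, leaving the shape as the open matter. You have some questions to put, then.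

Which chair do we begin in? The chair is the one in which C6 on N7 is equatorial. Where does the ring go from there? The ring starts as a chair and ends as a twist-boat. Does the nitrogen change its shape along the way? The sum of the three bond angles at N7 reads 337° at the transition state, against about 340° in the chair and about 340° in the twist-boat. And what about the ring as a whole? The total pucker of the ring goes from 0.60 Å in the chair to 0.62 Å at the transition state and to 0.81 Å in the twist-boat.

The potential was trained to match ωB97M-V with def2-TZVPD.

With the shapes in hand, you can return to the opening question.

Barriers start from the first minimum, in gas-phase electronic energy, where nothing else is named.

The answer is a barrier of 10.0 kcal/mol in electronic energy, alongside a barrier of 10.2 kcal/mol in free energy at 298 K, Grimme's treatment of low modes.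

The path was traced from one starting conformer.

What does the whole step cost? The step ends 6.0 kcal/mol above its start in electronic energy. In free energy at 298 K, end minus start is 5.9 kcal/mol. Your last figure is a barrier of 4.0 kcal/mol in electronic energy for the way back. Keep in mind, finally, where this path stops.

This is the first leg of a ring inversion; the way on to the other chair was not computed.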